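`Fc1c(F)c(F)c([C:4]([CH:8]=[C:1]=[O:9])=[O:6])c(F)c1F.CO[C:5]#[CH:2]>>CO[c:5]1[o:6][c:4](-c2c(F)c(F)c(F)c(F)c2F)[cH:8][c:1](=[O:9])[cH:2]1`

`c1ccc([C:4]([CH:8]=[C:1]=[O:9])=[O:6])cc1.CO[C:5]#[CH:2]>>CO[c:5]1[o:6][c:4](-c2ccccc2)[cH:8][c:1](=[O:9])[cH:2]1`

As drawn, from left to right, either reaction is a [4+2] cycloaddition of an alpha-oxoketene with an alkyne to a 4H-pyran-4-one.

The single change between the two structures is the group on C4: the pentafluorophenyl member carries a pentafluorophenyl ring there, with five fluorine atoms on the ring, and the phenyl member carries a plain phenyl ring. All else in the two drawings is the same. Each alpha-oxoketene has a ketone carbonyl, C4 double-bonded to O6, joined through C4-C8 to the ketene unit, in which C8 is double-bonded to C1 and C1 to O9. The partner in both reactions is methoxyethyne, an alkyne with C5 bearing the methoxy group and C2 bearing a hydrogen atom.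

Two bonds form in each reaction: O6-C5, from the ketone oxygen to the methoxy-bearing alkyne carbon, and C1-C2, from the ketene carbon to the terminal alkyne carbon. No bond is drawn as breaking. As drawn, C4-C8 rises to a double bond, O6-C4 drops to a single bond, C8-C1 drops to a single bond, and C5-C2 goes from a triple to a double bond.

The changed group stands on C4, which gains no new partner atom but is bonded directly to O6, one end of the new O6-C5 bond. Each product has a six-membered ring. Its ring atoms run O6, C4, C8, C1, C2, C5, with O9 as the carbonyl oxygen on C1, the methoxy group on C5 and, on C4, the pentafluorophenyl ring in the pentafluorophenyl member and the phenyl ring in the phenyl member.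

The two barriers have the same kind of zero: the separated molecules; no lower barrier is named where the two lie within 1.0 kcal/mol; each structure is the one optimised at B3LYP-D3(BJ)/def2-SVP, whatever the level of its energy; all barriers here are electronic energies in the gas phase.

At M06-2X/def2-TZVP one finds a barrier of 8.1 kcal/mol for the pentafluorophenyl member and of 10.2 kcal/mol for the phenyl member; the gap is 2.1 kcal/mol, and the lower barrier is the pentafluorophenyl member's.

The pentafluorophenyl member comes to a barrier of 7.7 kcal/mol at ωB97M-V/def2-TZVP, the phenyl member to one of 9.9 kcal/mol; the pentafluorophenyl member's is the lower by 2.2 kcal/mol.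

The change from M06-2X/def2-TZVP to ωB97M-V/def2-TZVP moves the pentafluorophenyl member's barrier by -0.4 kcal/mol and the phenyl member's by -0.3 kcal/mol; taken as the phenyl member's barrier less the pentafluorophenyl member's, the gap is +2.1 kcal/mol at M06-2X/def2-TZVP and +2.2 kcal/mol at ωB97M-V/def2-TZVP, a move of 0.1 kcal/mol.

For the 333 pairs counted in this class, which 229 reactions make up, the sizes of the moves have these medians: 0.9 kcal/mol for a barrier, 0.3 kcal/mol for a gap; for eight of ten gaps the move is 0.5 kcal/mol or less; among the 231 pairs with a called gap at M06-2X/def2-TZVP the order is the same at ωB97M-V/def2-TZVP for 212, the other way round for none and too close to call for 19; this pair is among those counted.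

With a further pair of the class in view, the gap at M06-2X/def2-TZVP carries over to ωB97M-V/def2-TZVP as it is, within 0.5 kcal/mol in eight cases of ten; a barrier by itself moves by 0.9 kcal/mol in the median, at least twice as far as a gap (0.3 kcal/mol); how true either level is lies outside these numbers.

With 0.1 kcal/mol, the move of this pair's gap lies within the allowance of 0.5 kcal/mol; the order of the two holds, with the pentafluorophenyl member the lower at M06-2X/def2-TZVP as at ωB97M-V/def2-TZVP.

How often such an estimate holds was counted on some computed cases of the class; for further cases it may hold less often.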